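The first reaction is `O=[CH:7][NH:3][CH2:4][C:12]#[N:13]>>[NH:3]=[CH2:4].O=[CH:7][N+:13]#[C-:12]`. In it C7-N13 forms, C4-C12 breaks and C7-N3 breaks. One bond is made and two are given up, and every one of the three runs between carbon and nitrogen or between carbon and carbon.

The second reaction is `N#C[C@H:8]([NH2:9])[CH:11]1CC1>>C1C[CH2:11]1.[N-]=C=[C+:8][NH2:9]`. Here C11-H8 forms, C8-H8 breaks and C8-C11 breaks. Again one bond is made and two are given up, and two of the three end at the hydrogen H8.

The starting molecule of the first reaction, `O=[CH:7][NH:3][CH2:4][C:12]#[N:13]`, is a formamide. Its formyl carbon C7 bears an oxygen by a double bond, one hydrogen, and the nitrogen N3. N3 bears a hydrogen of its own and the methylene carbon C4. C4 in turn carries the cyano group, whose carbon is C12 and whose nitrogen is N13. The chain runs C7, N3, C4, C12, N13, five atoms in a row, with the formyl carbon at one end and the cyano nitrogen at the other.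

When the two ends of the chain meet, the reacting atoms form a ring of five atoms at the saddle point. C7-N13 closes the ring. The formyl group leaves N3 and arrives at N13, with its oxygen and its hydrogen still on C7. N3-C4 rises to a double bond. What remains of the middle of the chain is `[NH:3]=[CH2:4]`, methanimine: N3 with its one hydrogen, doubly bonded to C4 with its two. The other product is `O=[CH:7][N+:13]#[C-:12]`, formyl isocyanide. The former cyano group is now held through its nitrogen, N13 is drawn with a positive formal charge, and C12, a terminal atom with a negative formal charge, has let go of C4.

The starting molecule of the second reaction, `N#C[C@H:8]([NH2:9])[CH:11]1CC1`, is an amino nitrile. Its central carbon C8 has four different partners: a cyano group, the amino nitrogen N9 with two hydrogens, the hydrogen H8, and C11. C11 is one corner of a cyclopropyl group. That group is a ring of three carbons, one bearing a single hydrogen and two being methylene groups.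

H8 moves from C8 to its neighbour C11, and the carbon-carbon link between those two atoms is given up in the same step. At the saddle point three of the four named atoms, C8, H8 and C11, form a ring, and N9 stands outside it. C11 ends with two hydrogens, and the carbon ring departs whole, `C1C[CH2:11]1`, cyclopropane. Left over is `[N-]=C=[C+:8][NH2:9]`. In that fragment C8 keeps the amino group N9 and the carbon of the former cyano group and has nothing else; it is drawn with a positive formal charge, joined by a double bond to the next carbon, which is joined by a second double bond to a nitrogen with a negative formal charge.

The two reactions have several things in common in the drawings. Each starts from one small molecule with a cyano group and a nitrogen that bears hydrogen. Each gives two fragments. In each, one fragment is drawn free of formal charges, and the other is drawn with a plus and a minus.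

They part in much else. The formamide has an oxygen and no carbon ring; the amino nitrile has a carbon ring and no oxygen. In the formamide the cyano group's own atoms are among those whose bonds change, and the group turns round from carbon-bound to nitrogen-bound. In the amino nitrile the cyano atoms carry no label, though the drawing of that group changes from a triple bond to two cumulated double bonds. What travels is a formyl group in the first reaction and a single hydrogen atom in the second.

Read off the two drawings, one or more of the bonds that form or break in the second reaction end at a hydrogen atom, in the first reaction none does; both start from one molecule and end as more than one.

All barriers here stand at ωB97M-V/def2-TZVP on geometries from B3LYP-D3(BJ)/def2-SVP in the gas phase; each barrier is counted from the minimum at the reactant end of the path. Zero-point and thermal terms come from a frequency calculation at B3LYP-D3(BJ)/def2-SVP, at 298.15 K.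

For the first reaction, in kcal/mol: 78.3 in electronic energy, 75.4 with zero-point energy, 75.8 as an enthalpy, 75.0 as a free energy (harmonic, 1 atm), 75.0 as a free energy (low modes after Grimme, 1 M). For the second reaction, in kcal/mol: 78.4 in electronic energy, 73.5 with zero-point energy, 74.0 as an enthalpy, 72.7 as a free energy (harmonic, 1 atm), 73.0 as a free energy (low modes after Grimme, 1 M).

A move of the standard state from 1 atm to 1 M changes neither free-energy barrier: one species goes in and one saddle point comes out in each reaction. Apart from the standard state, the last step moves the first reaction's barrier by about -0.1 and the second's by about +0.3 kcal/mol: the low modes' treatment after Grimme.

Formyl transfer and hydrogen transfer stand side by side: the two barriers, within 1.0 kcal/mol of each other in electronic energy, lie 2.0 kcal/mol apart in free energy (low modes after Grimme, 1 M), the first reaction's the higher.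

One hydrogen of the amino nitrile changes its carbon, and in the calculation adding zero-point energy moves the second reaction's barrier by -4.9 and the first reaction's by -2.9 kcal/mol: the second reaction's step is the lower by 2.0 kcal/mol. Counted off the drawings, the formamide has four bonds to hydrogen and the amino nitrile eight; the first reaction has four modes above 2,500 cm-1 in the reactant and four at the saddle point; the second has eight and seven; in both the first count equals the number of bonds to hydrogen atoms; C8-H8, the one bond to hydrogen that breaks in the second reaction, stands beside one such mode that is missing at its saddle point; the first reaction has no bond to hydrogen that breaks and keeps every such mode. The bond C8-H8 breaks on the way to cyclopropane, and of the two zero-point steps the modes above 2,500 cm-1 give +0.5 in the first reaction and -4.4 kcal/mol in the second, 4.9 kcal/mol apart, the lower in the second reaction; all other modes together give -3.4 in the first and -0.5 kcal/mol in the second. With the formyl transfer on one side and the hydrogen transfer on the other, in this pair, as in 78 of 100 of its kind, the lower zero-point step is that of the reaction with a hydrogen among the atoms whose bonds form or break. The modes above 2,500 cm-1 are the stretches of the bonds to hydrogen; in the second reaction the one such bond that breaks has no stretch of that kind at the saddle point: it has become the motion over the barrier, which carries no zero-point energy: so the second reaction's barrier with zero-point energy falls.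

Back at the formyl transfer through its ring of five, among the 206 reactions from one molecule with no hydrogen among the atoms whose bonds form or break, whose changing bonds close a ring of five, the zero-point step has a median of -2.5 and its first and last tenth at -4.4 and -0.4 kcal/mol: the first reaction's, -2.9 kcal/mol, lies between these two tenths. Where H8 passes from C8 to C11, the second reaction's zero-point step, -4.9 kcal/mol, lies between the first and the last tenth of the 830 reactions from one molecule, where a hydrogen goes from carbon to carbon: median -3.7, first and last tenth -5.2 and -2.7 kcal/mol.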